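Look at the two molecules before anything else. The diene `Cl[C:8]([CH:3]=[CH2:2])=[CH2:6]` carries a chlorine on the inner carbon C8, and its ends C2 and C6 are plain methylene groups. The dienophile `O=C/[CH:5]=[CH:7]/C(F)(F)F` has an aldehyde group on C5 and a trifluoromethyl group on C7. What has to happen? C2-C7 forms and C6-C5 forms. C2-C3, C8-C6 and C7-C5 each drop to a single bond, while C3-C8 rises to a double bond. The product `O=C[C@@H:5]1[CH2:6][C:8](Cl)=[CH:3][CH2:2][C@H:7]1C(F)(F)F` is a ring of six carbons that keeps the chlorine on C8. At the saddle point the reacting atoms form a ring of six atoms, and the path taken here is the exo one, with the aldehyde's carbonyl group s-cis to the reacting C7-C5 double bond.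

How high would you put the climb with no computer at hand? The forecaster reasoned that the aldehyde and the trifluoromethyl group both lower the frontier orbitals of the dienophile, so that the addition should be fairly easy. The chlorine was expected neither to help nor to hinder much. The forecaster thought that the exo approach should cost only a little extra. For the reaction energy, the forecaster argued that turning two pi bonds into two sigma bonds should release a good deal of energy. It reasoned that the two groups on neighbouring ring carbons and the lost conjugation of the enal should take something away from that.

Now you need a convention for the energies: the level is ωB97M-V/def2-TZVP//B3LYP-D3(BJ)/def2-SVP in the gas phase and the energies are given in electronic energy, unless something else is named; a barrier is counted from the separated molecules. For this saddle point the calculation gives a 14.7 kcal/mol barrier in electronic energy above the separated molecules at ωB97M-V/def2-TZVP//B3LYP-D3(BJ)/def2-SVP in the gas phase. On the height of the climb, the blind forecast of 15.0 kcal/mol for the barrier in electronic energy above the separated molecules at ωB97M-V/def2-TZVP//B3LYP-D3(BJ)/def2-SVP in the gas phase came out 0.3 kcal/mol too high, which counts as a hit. The product side comes with a reaction energy of -50.6 kcal/mol in electronic energy between the separate, relaxed molecules of the two sides at ωB97M-V/def2-TZVP//B3LYP-D3(BJ)/def2-SVP in the gas phase. The blind forecast of -36.0 kcal/mol for the reaction energy in electronic energy between the separate, relaxed molecules of the two sides at ωB97M-V/def2-TZVP//B3LYP-D3(BJ)/def2-SVP in the gas phase came out 14.6 kcal/mol too high.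

Is that one barrier the only number you may quote? Keep the geometries and change the level: the barrier in electronic energy above the separated molecules in the gas phase, always with the saddle point and the minima on both sides as optimised at B3LYP-D3(BJ)/def2-SVP, comes to 7.3 kcal/mol at B3LYP-D3(BJ)/def2-SVP, 6.6 kcal/mol at B3LYP-D3(BJ)/6-31G(d), 9.3 kcal/mol at M06-2X/6-31G(d), 13.9 kcal/mol at ωB97X-D/6-311+G(d,p) and 14.7 kcal/mol at ωB97M-V/def2-TZVP. Set against the geometry's own level, going from B3LYP-D3(BJ)/def2-SVP to B3LYP-D3(BJ)/6-31G(d)//B3LYP-D3(BJ)/def2-SVP, in electronic energy in the gas phase, moves the barrier, counted from the separated molecules, by 0.8 kcal/mol, which counts as about the same. With another functional, going from B3LYP-D3(BJ)/def2-SVP to M06-2X/6-31G(d)//B3LYP-D3(BJ)/def2-SVP, in electronic energy in the gas phase, raises the barrier, counted from the separated molecules, by 2.0 kcal/mol. One step further, going from B3LYP-D3(BJ)/def2-SVP to ωB97X-D/6-311+G(d,p)//B3LYP-D3(BJ)/def2-SVP, in electronic energy in the gas phase, raises the barrier, counted from the separated molecules, by 6.6 kcal/mol.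

What does a surrounding medium do? For toluene, going from the gas phase to a conductor-like polarizable continuum model of toluene at B3LYP-D3(BJ)/def2-SVP, in electronic energy, moves the barrier, counted from the separated molecules, by 0.4 kcal/mol, which counts as about the same, and going from the gas phase to the SMD (solvation model based on density) continuum model of toluene at B3LYP-D3(BJ)/def2-SVP, in electronic energy, moves the barrier, counted from the separated molecules, by 0.4 kcal/mol, which counts as about the same. For acetonitrile, going from the gas phase to a conductor-like polarizable continuum model of acetonitrile at B3LYP-D3(BJ)/def2-SVP, in electronic energy, moves the barrier, counted from the separated molecules, by 0.9 kcal/mol, which counts as about the same, and going from the gas phase to the SMD (solvation model based on density) continuum model of acetonitrile at B3LYP-D3(BJ)/def2-SVP, in electronic energy, moves the barrier, counted from the separated molecules, by 0.5 kcal/mol, which counts as about the same.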